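Put the step on the board before anything else: `CC(C)(C)C=[C:7]=[O:4].CO[C:3](C)=[C:2]=O>>CO[C@@:3]1(C)/[C:7](=C/C(C)(C)C)[O:4][C:2]1=O`. What comes to mind when you see these two structures? The forecaster thought of a ring closure between two cumulated systems. It reasoned that the difficulty would lie in bending those systems toward each other.

Now read the product with me. You find a four-membered ring that holds C3, C7, O4 and C2. Two bonds form, C3-C7 and C2-O4. C3 carries the methoxy group and a methyl group, C2 keeps its carbonyl oxygen, and C7 ends up with an exocyclic double bond to the carbon that bears the tert-butyl group. The step drawn here, read from left to right, is a [2+2] cycloaddition of two ketenes to a 4-alkylidene beta-lactone (the diketene type). Partner A is `CC(C)(C)C=[C:7]=[O:4]`, which bears O4 and C7, and partner B is `CO[C:3](C)=[C:2]=O`, which bears C2 and C3.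

Which atoms should meet? The forecaster reasoned, mistakenly, that the methoxy group would push electron density onto C3; in fact methoxy donates toward the far carbon, C2, and the push onto C3 comes from the ketene oxygen. It expected C3 to be the nucleophilic end of partner B and C2 to stay electrophilic. It expected C7 to be the electrophilic site of partner A and O4 to be the nucleophilic one. The forecaster pictured C3 coming in on C7 as the opening event, with O4 swinging toward C2 only then.

What should that mean for the saddle point? The forecaster expected C3-C7 to be well advanced there while C2-O4 would still be long. It argued that a carbon-carbon bond would be forming while the oxygen-carbon bond would only be beginning. The forecaster judged that the transition state would be central. And the height of the climb? It reasoned that the cost of organising two molecules into a tight ring-closing geometry would fix the barrier above the complex.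

Now open the calculation, and start with the geometry. Where does the carbon-carbon contact stand? The optimised structure has C3-C7 at 1.65 Å at the transition state. The forecast of 2.05 Å for C3-C7 was 0.40 Å too long. For reference, the path ends with C3-C7 at 1.52 Å at the product end of the path.

And the contact to oxygen? The saddle point shows C2-O4 at 2.61 Å at the transition state. The forecast of 2.55 Å for C2-O4 was 0.06 Å too short, which counts as a hit. At the close of the path you find C2-O4 at 1.38 Å at the product end of the path.

Lengths are one measure, and you need a second one. The bond orders are of Wiberg's kind, in the IAO basis and the charges are IAO charges, at B3LYP-D3(BJ)/def2-SVP. The saddle point carries a C3-C7 bond order of 0.71 at the transition state and a C2-O4 bond order of 0.12. The two bonds drawn double in the partners come in at a C3-C2 bond order of 1.08 and a C7-O4 bond order of 1.51.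

How far along is that? C3-C7 has made 74% of its change in bond order, and C2-O4 has made 11% of its change in bond order. The two forming bonds have made 43% of their change in bond order on average. Beside this figure the calculation places a synchronicity of 0.27 at the transition state. The blind forecast that the transition state would be central holds: the transition state is central.

Turn now to the charges, and take the atoms of the new ring one at a time. The path opens with a charge of 0.00 e on C3 at the reactant end of the path, and the saddle point has a charge of 0.16 e on C3 at the transition state. On the oxygen the path opens with a charge of -0.31 e on O4 at the reactant end of the path, and the saddle point has a charge of -0.53 e on O4 at the transition state. How much charge has crossed between the molecules? Partner B has given up 0.41 e of charge at the transition state, and partner A has taken up 0.41 e of charge at the transition state.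

How do the frontier orbitals of the two partners line up? The gap from the HOMO of partner A to the LUMO of partner B at B3LYP-D3(BJ)/def2-SVP, 4.9 eV, and the gap from the HOMO of partner B to the LUMO of partner A at B3LYP-D3(BJ)/def2-SVP, 4.9 eV, are about the same.

What does it cost to reach this geometry? One convention comes before the energies: barriers are counted from the complex of the two partners; unless something else is named they are given in free energy (harmonic, 1 atm), in the gas phase, at ωB97M-V/def2-TZVP//B3LYP-D3(BJ)/def2-SVP. The account opens with 32.0 kcal/mol of electronic energy to distort partner A into its transition-state shape at B3LYP-D3(BJ)/def2-SVP in the gas phase. Beside it stands 16.7 kcal/mol of electronic energy to distort partner B into its transition-state shape at B3LYP-D3(BJ)/def2-SVP in the gas phase. Against these two entries you set an electronic interaction energy of -31.5 kcal/mol between the two distorted partners at the transition state at B3LYP-D3(BJ)/def2-SVP in the gas phase. The 32.0 kcal/mol of electronic energy to distort partner A, the 16.7 kcal/mol of electronic energy to distort partner B and the electronic interaction energy of -31.5 kcal/mol between them add up to the barrier of 17.2 kcal/mol in electronic energy above the separated molecules at B3LYP-D3(BJ)/def2-SVP in the gas phase.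

Where does the path finish? Between its two ends lies a reaction energy in free energy (harmonic, 1 atm) between the minima at the two ends of the path at ωB97M-V/def2-TZVP//B3LYP-D3(BJ)/def2-SVP in the gas phase that comes to -24.9 kcal/mol.

That leaves one question for you: how high is the climb from the complex? The calculation gives a barrier of 29.6 kcal/mol in free energy (harmonic, 1 atm) above the complex of the two partners at ωB97M-V/def2-TZVP//B3LYP-D3(BJ)/def2-SVP in the gas phase. The blind forecast of 26.0 kcal/mol for the barrier in free energy (harmonic, 1 atm) above the complex of the two partners at ωB97M-V/def2-TZVP//B3LYP-D3(BJ)/def2-SVP in the gas phase was 3.6 kcal/mol too low.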